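The propyl member: `CC(C)[C:1](C)=[C:7]=O.CCC[CH:9]=[O:2]>>CCC[C@H:9]1[C@@:1](C)(C(C)C)[C:7](=O)[O:2]1`. The difluoromethyl member: `CC(C)[C:1](C)=[C:7]=O.FC(F)[CH:9]=[O:2]>>CC(C)[C@:1]1(C)[C:7](=O)[O:2][C@@H:9]1C(F)F`. Each of the two reactions drawn here, read from left to right, is a [2+2] cycloaddition of a ketene with a carbonyl compound to a beta-lactone.

The single change between the two structures is the group on C9: a propyl group in the propyl member, a difluoromethyl group in the difluoromethyl member. C9 is the carbonyl carbon of the aldehyde partner, butanal in the propyl member and difluoroacetaldehyde in the difluoromethyl member, and O2 is its oxygen. The other partner is the same molecule in both reactions, a ketene whose central carbon C7 carries a terminal oxygen and is double-bonded to C1; C1 bears a methyl group and an isopropyl group. In both reactions, two bonds form, C1-C9 and C7-O2. No bond is drawn as broken outright: C1-C7 drops to a single bond, and C9-O2 drops to a single bond. The changed group stands directly on a reacting atom: C9 gains the new bond to C1. Each product holds a four-membered ring of C1, C7, O2 and C9, in which C7 keeps its exocyclic carbonyl oxygen. C1 is a quaternary ring carbon with the methyl and isopropyl groups, and C9 a ring carbon with one hydrogen and the propyl or difluoromethyl group.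

The numbers compared are electronic energies in the gas phase; a barrier means, for both members, the height above the separated molecules; which barrier is the lower is said only for gaps over 1.0 kcal/mol; the energies at both levels rest on the geometries optimised at B3LYP-D3(BJ)/def2-SVP. The propyl member's barrier stands at 22.4 kcal/mol and the difluoromethyl member's at 19.7 kcal/mol at B3LYP-D3(BJ)/def2-SVP; the difluoromethyl member's is the lower by 2.7 kcal/mol. At ωB97M-V/def2-TZVP, the propyl member has a barrier of 26.2 kcal/mol and the difluoromethyl member one of 22.4 kcal/mol; the gap is 3.8 kcal/mol, and the lower barrier is the difluoromethyl member's. The propyl member's barrier moves by +3.8 kcal/mol from B3LYP-D3(BJ)/def2-SVP to ωB97M-V/def2-TZVP, the difluoromethyl member's by +2.7 kcal/mol; the gap, the difluoromethyl member's barrier less the propyl member's, goes from -2.7 kcal/mol to -3.8 kcal/mol: a move of 1.1 kcal/mol. Taking the counted pairs of the class together, 461 pairs of 357 reactions, by size, the median move is 4.7 kcal/mol for a barrier and 0.7 kcal/mol for a gap, and eight gaps of ten move by 1.5 kcal/mol or less; where the gap is called at B3LYP-D3(BJ)/def2-SVP, in 338 pairs, the order holds at ωB97M-V/def2-TZVP in 306, turns in 4 and is too close to call in 28; this pair is one of those counted. Turning to a further pair of the class, take the gap at B3LYP-D3(BJ)/def2-SVP as the estimate of the gap at ωB97M-V/def2-TZVP, usually to within 1.5 kcal/mol; against a gap's 0.7 kcal/mol, a barrier's own median move is 4.7 kcal/mol: twice as much or more; what is counted is how the change of level carries through a pair, not the error of either level. This pair's gap moves by 1.1 kcal/mol, within the 1.5 kcal/mol that eight of ten keep; the order of the two holds, with the difluoromethyl member the lower at B3LYP-D3(BJ)/def2-SVP as at ωB97M-V/def2-TZVP.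

How often such an estimate holds was counted on some computed cases of the class; for further cases it may hold less often.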